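How does this ester come apart, bond by bond?

Let us start with the drawing: `COC(OC)[CH2:4][CH2:6][O:1][CH:5]=[O:7]>>COC(OC)[CH:4]=[CH2:6].[O:1]=[CH:5][OH:7]`. C4 carries H4 and stands next to the carbon with the two methoxy groups. C6 is the methylene joined to C4 and to O1, the ester oxygen. C5 is the formyl carbon, and O7 is its carbonyl oxygen.

The step drawn here, read from left to right, is an ester pyrolysis (syn elimination of an acid from a carboxylic or carbonic ester).

Now read off what must change. H4-O7 forms, while H4-C4 and C6-O1 break. C4-C6 rises to a double bond, O1-C5 rises to a double bond, and C5-O7 drops to a single bond. At the transition state, C4, C6, O1, C5, O7 and H4 form a ring of six atoms.

Before any number, take what a forecaster reasoned from the structures. The forecaster reasoned that the plain methylene carbon C6 would get no help with the positive character building there, so the barrier should stay in the range of unactivated esters. The forecaster judged that the acetal group on C4 would loosen H4 only slightly. The forecaster expected a barrier a little under that of a simple acetate. The forecaster reasoned that charge separation would develop first and that the proton would follow, so C6-O1 should change earlier than H4-O7. The forecaster pictured the transition state near the middle of the path. The forecaster reasoned that all three bond changes would run through one cyclic transition state, so the path should have a single stage.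

Now to the calculation. What follows is electronic energy at B3LYP-D3(BJ)/def2-SVP in the gas phase wherever nothing else is named, with each barrier counted from the minimum at the reactant end of the path. Bond orders are Wiberg bond orders in the IAO basis and charges are IAO charges.

Watch H4-O7, H4-C4 and C6-O1: at 1% of the stretch of the path in which the bonds change the electronic energy at B3LYP-D3(BJ)/def2-SVP in the gas phase is 13.5 kcal/mol above the minimum at the reactant end of the path, with H4-O7 at 1.85 Å (bond order 0.04), H4-C4 at 1.09 Å (0.88), C6-O1 at 1.56 Å (0.86).

Where is the transition state? The transition state lies at 55% of the stretch of the path in which the bonds change.

Look again at H4 and O1 there: at 55% of the stretch of the path in which the bonds change the electronic energy at B3LYP-D3(BJ)/def2-SVP in the gas phase is 44.6 kcal/mol above the minimum at the reactant end of the path, with H4-O7 at 1.28 Å (bond order 0.38), H4-C4 at 1.33 Å (0.44), C6-O1 at 1.98 Å (0.38). Of the two bonds that break, at the transition state, C6-O1 and H4-C4 are about equally far along.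

How high is the climb? The calculation gives a 47.9 kcal/mol barrier in electronic energy above the minimum at the reactant end of the path at ωB97M-V/def2-TZVP//B3LYP-D3(BJ)/def2-SVP in the gas phase. The path as traced has a 44.6 kcal/mol barrier in electronic energy above the minimum at the reactant end of the path at B3LYP-D3(BJ)/def2-SVP in the gas phase. The blind forecast of 47.0 kcal/mol for the barrier in electronic energy above the minimum at the reactant end of the path at B3LYP-D3(BJ)/def2-SVP in the gas phase was 2.4 kcal/mol too high.

As for the place of the saddle point, the blind forecast that the transition state would be central holds: the three forming and breaking bonds have made 54% of their change in bond order at the transition state, on average: by that measure (under 40% early, over 60% late) it is central; where it lies on the way, in per cent of the stretch, is another measure.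

Does C6-O1 change before H4-O7? The blind forecast that C6-O1 would change before H4-O7 along the path has the numbers leaning its way: they put C6-O1 ahead in its change of bond order at the transition state, though not by enough on every measure for a firm call.

The forecast that the path would run in one stage holds: along the path the bonds change in one stage.

At 55% of the stretch of the path in which the bonds change the path is not yet at its end: the energy there lies 33.6 kcal/mol above the minimum at the product end of the path. The step as a whole comes with a reaction energy of 11.0 kcal/mol in electronic energy between the minima at the two ends of the path at B3LYP-D3(BJ)/def2-SVP in the gas phase.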